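Which bonds have to be made and which broken in `CC[C@@H:7](CC#N)[C:1](=O)[CH:4]=[N+:6]=[N-:9]>>CC[C@@H:7](CC#N)[CH:4]=[C:1]=O.[N:6]#[N:9]`?

The step drawn here, read from left to right, is a Wolff rearrangement.

One bond forms, C7-C4, and two break, C7-C1 and C4-N6. Five labelled atoms take part: C7, C1, C4, N6 and N9.

What is the reactant? It is an open-chain diazo ketone, `CC[C@@H](CC#N)C(=O)C=[N+]=[N-]`, and it holds no ring.

What sits at C1? In the reactant this atom is a carbonyl carbon. It has a double bond to its oxygen and single bonds to C7 and C4. The oxygen stays on C1 in the product.

What sits at C4? This carbon bears one hydrogen, a single bond to C1 and a double bond to N6. N6 carries a formal positive charge and N9 a formal negative charge, and N9 is the end of the chain.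

What sits at C7? This stereocentre bears one hydrogen, an ethyl group, a cyanomethyl group and C1. The cyano group stands on the methylene carbon of that side chain, one atom away from C7, and none of its bonds is among those that change.

What comes out? Two neutral molecules leave the step, the ketene `CC[C@H:7]([CH:4]=[C:1]=O)CC#N` and dinitrogen `[N:6]#[N:9]`. In the ketene, C1-C4 rises to a double bond, C4 bears C7 and its hydrogen, and C1 bears C4 and the oxygen. In dinitrogen, N6 and N9 share a triple bond and carry no formal charge.

Electronic energies in the gas phase, barriers from the reactant at its lowest located minimum; both levels on geometries from B3LYP-D3(BJ)/def2-SVP.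

This step's barrier reads 48.3 kcal/mol at B3LYP-D3(BJ)/def2-SVP and 42.8 kcal/mol at B3LYP-D3(BJ)/def2-TZVP, a move by -5.5 kcal/mol.

The class's own record, 101 steps computed alike: a median move of -5.7 kcal/mol, eight of ten from -6.2 kcal/mol to -4.9 kcal/mol: this step lies inside that span.

For a next step of this class computed alike: add the class's median to the barrier at B3LYP-D3(BJ)/def2-SVP and allow for 0.8 kcal/mol: in eight of ten or more of these steps the sum lay that near the barrier at B3LYP-D3(BJ)/def2-TZVP.

For this step too the sum came within the allowance: 42.6 kcal/mol, 0.2 kcal/mol from its barrier at B3LYP-D3(BJ)/def2-TZVP; with nothing added the two barriers lie 5.5 kcal/mol apart; this step is itself among the 101 steps counted.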